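Groups on and next to the reacting atoms come straight off the drawing: `[CH2:1]=[N+:5]=[N-:8].CC(=O)O[CH:7]=[C:2](C)C>>CC(=O)O[C@@H:7]1[N:8]=[N:5][CH2:1][C:2]1(C)C`. As drawn, from left to right, this step is a 1,3-dipolar cycloaddition of a diazo compound to an alkene.

The diazo partner is diazomethane, `[CH2:1]=[N+:5]=[N-:8]`. Its carbon C1 carries two hydrogens and is bonded to N5. N5 is the middle nitrogen, with the formal plus charge, and N8 is the terminal nitrogen, with the formal minus charge and no substituent. The alkene partner is an enol acetate, `CC(=O)O[CH:7]=[C:2](C)C`. Its double bond runs between C7 and C2. C7 carries one hydrogen and the acetate oxygen, which puts the acetyl group one atom away from the reacting carbon. C2 carries two methyl groups and no hydrogen.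

Two bonds form. C1-C2 joins the diazo carbon to the alkene carbon with the two methyl groups, and N8-C7 joins the terminal nitrogen to the alkene carbon with the acetate oxygen. C1-N5 drops to a single bond, and C2-C7 drops to a single bond. Between N5 and N8 the drawing has a double bond on both sides of the arrow. At the saddle point the reacting atoms form a ring of five atoms.

The product `CC(=O)O[C@@H:7]1[N:8]=[N:5][CH2:1][C:2]1(C)C` is a neutral five-membered ring with two nitrogens side by side, and both formal charges are gone. C7 now bears N8, C2, its hydrogen and the acetate oxygen, and it is drawn with a defined configuration. C2 is a quaternary carbon, and C1 is a ring methylene between C2 and N5.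

Geometries from B3LYP-D3(BJ)/def2-SVP; on them electronic energies in the gas phase, barriers from the separated molecules. This step's barrier reads 17.5 kcal/mol at B3LYP-D3(BJ)/def2-SVP and 20.0 kcal/mol at B3LYP-D3(BJ)/def2-TZVP, a move by +2.5 kcal/mol. Of its class 633 steps are computed alike: for them that move has a median of +2.9 kcal/mol, and eight of ten lie between +2.1 kcal/mol and +4.3 kcal/mol: this step lies inside that span. For a next step of this class computed alike: add the class's median to the barrier at B3LYP-D3(BJ)/def2-SVP and allow for 1.4 kcal/mol: so near the sum came to the barrier at B3LYP-D3(BJ)/def2-TZVP in eight of ten or more of these steps. Held against this step: the sum, 20.4 kcal/mol, lies 0.4 kcal/mol from the barrier at B3LYP-D3(BJ)/def2-TZVP, 20.0 kcal/mol: inside the allowance.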